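`[CoH:4]<-1(<-[P:1](c2ccccc2)(C)C)(<-[C-]#[O+])(<-[C-]#[O+])<-[CH:5](=[CH2:3]1)CN1CC(=CCC1)c1sncn1`

A: The organic partner is an allyl group on the ring nitrogen of a tetrahydropyridine that carries a thiadiazole, and its alkene C5-C3 sits side-on on cobalt Co4. The tetrahydropyridine keeps its own ring alkene off the metal. Here is the step, from the alkene hydride complex to the cobalt alkyl: `[CoH:4]<-1(<-[P:1](c2ccccc2)(C)C)(<-[C-]#[O+])(<-[C-]#[O+])<-[CH:5](=[CH2:3]1)CN1CC(=CCC1)c1sncn1>>[Co:4](<-[C-]#[O+])(<-[P:1](c1ccccc1)(C)C)([CH2:3][CH2:5]CN1CCC=C(c2ncns2)C1)<-[C-]#[O+]`

B: What else sits on the metal?

A: In the starting complex Co4 bears dimethylphenylphosphine and two carbon monoxide ligands. H4 is also bonded to Co4 as a hydride.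

B: And which atoms move?

A: C5-H4 forms while Co4-H4 and Co4-C5 turn into an agostic contact. As drawn, the step is an insertion of an alkene into a cobalt-hydrogen bond that gives the linear alkyl. In the drawn end, C3 is bonded to Co4 and the former H4 to C5. The source of both geometries and energies is a neural network potential, OrbMol v2; OrbMol v2 aims to copy ωB97M-V/def2-TZVPD, and a small network taught at this level on like steps corrected both geometries and energies.

B: Does the alkene have to turn before the hydrogen can move?

A: At the start the alkene is already lined up with the bond from Co4 to H4.

B: Where does the phosphine stand?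

A: On Co4, P1 starts beside H4, and at the end it still stands beside H4.

B: How many arrangements were tried?

A: One arrangement of the ligands was computed. No other reactive group of the molecule was tested.

B: Which spin state?

A: The complex was taken as a singlet at all three points.

B: How does the hydrogen travel?

A: Co4-H4 moves from 1.48 Å through 1.50 Å at the transition state to 1.77 Å. At the transition state C5-H4 is 1.63 Å, at the end 1.17 Å. The angle Co4-H4-C5 measures 86° in the transition structure.

B: And the carbons?

A: At the transition state Co4-C5 comes to 2.14 Å; it is 2.22 Å at the start and 2.23 Å at the end. At the saddle point Co4-C3 is 2.08 Å, at the end 1.96 Å. At the start C5-C3 is 1.36 Å, at the saddle point 1.40 Å, at the end 1.50 Å. At the saddle point the angle C3-Co4-H4 comes to 88°.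

B: Does the end keep anything the drawing hides?

A: At the end H4 and C5 are held by Co4 in an agostic contact that is not drawn.

B: And the energies?

A: Barriers are counted from the first minimum, as gas-phase electronic energy. This step has a 3.2 kcal/mol barrier. The barrier belongs to one initial conformer. The step ends 5.5 kcal/mol below its start. The alkyl faces an activation barrier of 8.7 kcal/mol for the way back. Zero-point energy is missing from the electronic energies, and a hydrogen moves in this step. Which carbon ends on cobalt was set by the drawing and not found by the calculation.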